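The problem is set as follows. Acetic acid and a conjugated imine-alkene react according to `C[C:8](O)=[O:1].[H]/N=[CH:3]\[CH:2]=[CH2:7]>>[CH:7]#[CH:2].[H]/N=[CH:3]\[C:8](C)(O)[OH:1]`, giving acetylene `C#C` and the geminal diol `[H]/N=C\C(C)(O)O`. How high is the barrier, and what is the reaction energy? Bond orders (Wiberg, IAO basis) and IAO charges are ours, at B3LYP-D3(BJ)/def2-SVP on the geometries of the RGD1 data set. The saddle point and the energies are that set's own: electronic energies at B3LYP-D3/TZVP in the gas phase, each side as the set optimised it, each molecule on its own. The set assigned the saddle point to this reaction with a trained classifier, and it reports no path followed from it at a DFT level.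

The solution begins with the drawn structures. Two bonds form, C8-C3 and O1-H7. Two bonds break, C3-C2 and C7-H7. In the reactants C8 is the carbonyl carbon of the acid and O1 its carbonyl oxygen; C3 is the imine carbon, C2 and C7 are the two alkene carbons, and H7 sits on C7. In the products C8 bears a methyl group, two hydroxyl groups and C3, while C2 and C7 make up the acetylene. The reacting atoms form a ring of six atoms at the transition state.

The forecaster reasoned that every group involved makes the step demanding. It argued that losing the bond between imine and alkene should cost conjugation as well as the bond itself. The forecaster thought the vinylic hydrogen poorly acidic and the carbonyl oxygen a weak base toward it. It reasoned that the carbonyl carbon should be only mildly electrophilic, since the adjacent hydroxyl group was thought to stabilise it. On these reasons the forecaster expected a stretched bond from carbon to hydrogen and an advanced new bond between the carbons.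

For the height of the saddle point the calculation gives a 96.9 kcal/mol barrier above the separate reactants. The blind forecast of 68.0 kcal/mol for the barrier lies 28.9 kcal/mol under the calculated value. The balance between the two sides is a reaction energy of 42.1 kcal/mol, and the back reaction meets a reverse barrier of 54.8 kcal/mol above the separate products.

What does the ring look like at the saddle point? The optimised structure has 1.79 Å for C8-C3 and 1.15 Å for O1-H7 and 1.88 Å for C3-C2 and 1.40 Å for C7-H7 at the transition state. On the new bond between the carbons, the forecast of 2.05 Å for C8-C3 is 0.26 Å longer than the calculated value. For the hydrogen that changes partners: the forecast of 1.45 Å for C7-H7 is 0.05 Å longer than the calculated value and counts as a hit. In terms of bond order, the four forming and breaking bonds have made 59% of their change in bond order on average, and the saddle point is central.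

Answer: a barrier of 96.9 kcal/mol above the separate reactants at B3LYP-D3/TZVP; a reaction energy of 42.1 kcal/mol at B3LYP-D3/TZVP.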